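Let us put the step on the board: `Cl[C:2]#[N+:6][O-:3].CC[CH:8]=[S:5]>>CC[C@H:8]1[O:3][N:6]=[C:2](Cl)[S:5]1`. We begin with what sits on the reacting atoms. C2 carries a chlorine and is triple-bonded to N6. N6 holds the formal positive charge, and O3, attached to N6, holds the formal negative charge. On the other molecule, C8 carries a hydrogen and an ethyl group and is double-bonded to S5, and S5 has no other neighbour.

As drawn, from left to right, this step is a 1,3-dipolar cycloaddition of a nitrile oxide to a thiocarbonyl group. Partner A is `[O-:3][N+:6]#[C:2]Cl`, which bears C2, O3 and N6, and partner B is `CC[CH:8]=[S:5]`, which bears S5 and C8.

Now we compare the two sides of the arrow. Two bonds form, C2-S5 and O3-C8, so a ring of five atoms closes. S5-C8 drops to a single bond, and in the product C2-N6 is drawn as a double bond. We will want a measure for all of these bonds. By bond order is meant the Wiberg bond order in the IAO basis, by charge the IAO charge, at B3LYP-D3(BJ)/def2-SVP.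

So we have some questions for the saddle point. How long are the new bonds there? Which of them has come further? Where does the point lie between the two ends of the path? Does charge pass from one partner to the other?

We take the lengths to begin with. The optimised structure has C2-S5 at 2.56 Å and O3-C8 at 2.47 Å at the transition state. The finished ring has C2-S5 at 1.77 Å at the product end of the path and O3-C8 at 1.43 Å. Turning to progress, C2-S5 has made 19% of its change in bond order at the transition state, and O3-C8 has made 16% of its change in bond order. At the transition state, C2-S5 and O3-C8 are about equally far along. The calculation assigns a synchronicity of 0.93 at the transition state. The old framework shows C2-N6 with a bond order of 2.12 at the transition state, S5-C8 with a bond order of 1.72 and O3-N6 with a bond order of 1.42. The saddle point is early, and the path runs in one stage.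

For the charge question, we look at each partner as a whole. We find a net charge of 0.02 e on partner A at the transition state and a net charge of -0.02 e on partner B at the transition state.

Next we come to energies. Unless something else is named, an energy here is an electronic energy with zero-point energy at ωB97M-V/def2-TZVP on geometries from B3LYP-D3(BJ)/def2-SVP in the gas phase, and a barrier is counted from the separated molecules. What does it cost to bend each partner into its shape at the saddle point? The electronic distortion energy of partner A at B3LYP-D3(BJ)/def2-SVP in the gas phase, 7.3 kcal/mol, is larger than that of partner B, 1.8 kcal/mol. Set against that cost stands an electronic interaction energy of -12.3 kcal/mol between the two distorted partners at the transition state at B3LYP-D3(BJ)/def2-SVP in the gas phase.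

How high is the climb? The calculation gives a barrier of 1.6 kcal/mol in electronic energy with zero-point energy above the separated molecules at ωB97M-V/def2-TZVP//B3LYP-D3(BJ)/def2-SVP in the gas phase. Beside it stands a barrier of 5.5 kcal/mol in electronic energy with zero-point energy above the complex of the two partners at ωB97M-V/def2-TZVP//B3LYP-D3(BJ)/def2-SVP in the gas phase.

And where does the step end? For the whole step we have a -55.0 kcal/mol reaction energy in electronic energy with zero-point energy between the separate, relaxed molecules of the two sides at ωB97M-V/def2-TZVP//B3LYP-D3(BJ)/def2-SVP in the gas phase.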